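`C=C[C:2]#[N+:5][O-:1].C=CCN1C(=O)[CH:6]=[CH:8]C1=O`

What changes from member to member along with the barrier when one group on a nitrile oxide is exchanged in its ring closure with a ring alkene?

The position that varies is the group on C2, and five groups are tried there: vinyl in `C=C[C:2]#[N+:5][O-:1]`, bromo in `[O-:1][N+:5]#[C:2]Br`, chloro in `[O-:1][N+:5]#[C:2]Cl`, hydrogen in `[CH:2]#[N+:5][O-:1]` and methyl in `C[C:2]#[N+:5][O-:1]`. Each of these molecules holds the same three-atom unit: C2 is joined by a triple bond to N5, which bears a formal positive charge, and N5 is joined by a single bond to O1, which bears a formal negative charge. The partner is the same throughout, `C=CCN1C(=O)[CH:6]=[CH:8]C1=O`. It is a five-membered ring with two carbonyl groups, a ring nitrogen that carries a three-carbon chain ending in a double bond, and the ring double bond C6-C8. Each of C6 and C8 stands next to one carbonyl carbon. Written out with labels for the vinyl member, the reaction is `C=C[C:2]#[N+:5][O-:1].C=CCN1C(=O)[CH:6]=[CH:8]C1=O>>C=CCN1C(=O)[C@H:6]2[C:2](C=C)=[N:5][O:1][C@H:8]2C1=O`.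

All five members share the same bond changes. Two bonds form, C2-C6 and O1-C8, in the same step. C2-N5 drops to a double bond, and C6-C8 drops to a single bond. The formal charges on N5 and O1 are gone in the drawn product. At the transition state the reacting atoms C2, N5, O1, C8 and C6 form a ring of five atoms. In every drawn product these atoms stand in a new ring, and that ring shares the bond C6-C8 with the ring of the partner.

The group that varies is attached directly to C2, one of the two atoms of the varied molecule that take up a new bond. O1 is the other, and it stands two bonds away from C2, through N5. As drawn, the members fall into three groups. In the vinyl and methyl members a carbon atom is bonded to C2; in the vinyl member that carbon carries a double bond of its own, and in the methyl member it carries three hydrogens. In the bromo and chloro members a halogen atom is bonded to C2. In the hydrogen member C2 carries a hydrogen atom and nothing heavier. The size of the ring at the transition state and the atoms that take up the new bonds are the same in all five, and the atom bonded to C2 is what separates the groups.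

How high is the barrier for each group? Unless something else is named, an energy here is an electronic energy at ωB97M-V/def2-TZVP on geometries from B3LYP-D3(BJ)/def2-SVP in the gas phase, and a barrier is counted from the separated molecules. In the calculation, in rising order of the barrier in electronic energy above the separated molecules at ωB97M-V/def2-TZVP//B3LYP-D3(BJ)/def2-SVP in the gas phase: the chloro member, 5.4 kcal/mol; the bromo member, 6.5 kcal/mol, and the vinyl member, 7.2 kcal/mol, and the methyl member, 7.5 kcal/mol, about the same; the hydrogen member, 10.8 kcal/mol. Over the series, the members cover a range of 5.4 kcal/mol between the lowest and the highest value of the barrier in electronic energy above the separated molecules at ωB97M-V/def2-TZVP//B3LYP-D3(BJ)/def2-SVP in the gas phase in the series.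

The structures at the saddle points come next. The bond orders are of Wiberg's kind, in the IAO basis and the charges are IAO charges, at B3LYP-D3(BJ)/def2-SVP. Where on the path does the saddle point lie? As computed, the transition state is early in all five members.

What lengths do the two new bonds have there? The bond at the atom that carries the varied group comes up to begin with. In the optimised structures, in rising order of the length of C2-C6 at the transition state: the hydrogen member, 2.16 Å, and the methyl member, 2.17 Å, and the vinyl member, 2.19 Å, about the same; the bromo member, 2.23 Å, and the chloro member, 2.25 Å, about the same. The other new bond, O1-C8, closes two bonds away from C2. On the computed geometries, in rising order of the length of O1-C8 at the transition state: the methyl member, 2.26 Å, and the vinyl member, 2.27 Å, about the same; the bromo member, 2.35 Å, and the hydrogen member, 2.35 Å, and the chloro member, 2.38 Å, about the same. Does that distance go along with the barrier here?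

Among the five members, in two of the four pairs that differ in both, the lower barrier in electronic energy above the separated molecules at ωB97M-V/def2-TZVP//B3LYP-D3(BJ)/def2-SVP in the gas phase goes with the shorter O1-C8 distance at the transition state, in the other two with the longer: the two do not go one way together; in three further pairs the barrier differs though that distance does not.

Now the charges at the saddle point, taken at O1, C6 and C8 for two of the members. The hydrogen member carries a charge of -0.27 e on O1 at the transition state of the hydrogen member, a charge of -0.19 e on C6 and a charge of -0.16 e on C8. The methyl member carries a charge of -0.29 e on O1 at the transition state of the methyl member, a charge of -0.21 e on C6 and a charge of -0.15 e on C8. The charge on C2, the atom that bears the varied group, comes next, for all five. Computed across the series, in rising order of the charge on C2 at the transition state: the hydrogen member, -0.12 e, and the bromo member, -0.11 e, about the same; the chloro member, -0.05 e; the vinyl member, 0.06 e, and the methyl member, 0.07 e, about the same. Does that charge go along with the barrier here?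

Among the five members, in four of the six pairs that differ in both, the lower barrier in electronic energy above the separated molecules at ωB97M-V/def2-TZVP//B3LYP-D3(BJ)/def2-SVP in the gas phase goes with the more positive charge on C2 at the transition state, in the other two with the more negative: the two do not go one way together; in one further pair the barrier differs though that charge does not.

The last quantity is the energy of the whole step, from the separate reactants to the drawn product. Each member closes the same ring, and the products differ in the group on C2 alone. By the calculation, in rising order of the reaction energy in electronic energy between the separate, relaxed molecules of the two sides at ωB97M-V/def2-TZVP//B3LYP-D3(BJ)/def2-SVP in the gas phase: the chloro member, -58.4 kcal/mol; the bromo member, -55.6 kcal/mol; the vinyl member, -50.9 kcal/mol; the methyl member, -49.3 kcal/mol; the hydrogen member, -48.2 kcal/mol. Does the reaction energy go along with the barrier here?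

Among the five members, in every pair that differs in both, the lower barrier in electronic energy above the separated molecules at ωB97M-V/def2-TZVP//B3LYP-D3(BJ)/def2-SVP in the gas phase goes with the lower reaction energy between the separate, relaxed molecules of the two sides.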